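Question: how does the calculated barrier of the ring closure `COC(=O)[CH:8]=[N+:4]=[N-:1].CC[C:3](C)=[CH2:9]>>CC[C@:3]1(C)[N:1]=[N:4][C@@H:8](C(=O)OC)[CH2:9]1` differ among the levels of theory applied to it?

Start with the drawn structures. In `COC(=O)[CH:8]=[N+:4]=[N-:1]` the carbon C8 carries one hydrogen and the methyl ester group, and it is joined to N4, which bears the formal positive charge. N4 is joined to the terminal N1, which bears the formal negative charge. In `CC[C:3](C)=[CH2:9]` the carbon C3 carries a methyl and an ethyl group, while C9 is an unsubstituted methylene end. The product `CC[C@:3]1(C)[N:1]=[N:4][C@@H:8](C(=O)OC)[CH2:9]1` has a ring of five atoms. Two bonds form: C8-C9 is a new bond, and N1-C3 is a new bond. Within the partners, C8-N4 drops to a single bond and C9-C3 drops to a single bond. The ester-bearing carbon thus ends up next to the methylene carbon, and the terminal nitrogen ends up on the carbon with the two alkyl groups.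

At the saddle point the reacting atoms form a ring of five atoms, with the ester carbonyl group s-trans to the reacting C8-N4 double bond. This saddle point and the minima on both sides of it were optimised at B3LYP-D3(BJ)/def2-SVP in the gas phase; every other level is a single point on those structures.

What remains open? How high is the barrier at the level of the geometries? What does each of the other levels give for it? What does each give for the reaction energy? By how much does each differ from the level of the geometries?

A convention comes before any energy: unless something else is named, an energy here is an electronic energy at B3LYP-D3(BJ)/def2-SVP in the gas phase, and a barrier is counted from the separated molecules.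

For the barriers, keeping the structures of the saddle point and of the minima on both sides as B3LYP-D3(BJ)/def2-SVP gave them, the barrier in electronic energy above the separated molecules in the gas phase is 15.8 kcal/mol at B3LYP-D3(BJ)/def2-SVP, 14.2 kcal/mol at B3LYP-D3(BJ)/6-31G(d), 22.5 kcal/mol at M06-2X/def2-TZVP, 18.1 kcal/mol at PBE0-D3(BJ)/def2-TZVP, 20.2 kcal/mol at ωB97X-D/6-311+G(d,p) and 19.2 kcal/mol at ωB97X-D/def2-SVP.

The reaction energies come next, in the same order of levels. The level of the geometries yields a reaction energy in electronic energy between the separate, relaxed molecules of the two sides at B3LYP-D3(BJ)/def2-SVP in the gas phase that comes to -29.0 kcal/mol. With the other basis set there is a reaction energy in electronic energy between the separate, relaxed molecules of the two sides at B3LYP-D3(BJ)/6-31G(d)//B3LYP-D3(BJ)/def2-SVP in the gas phase that comes to -32.7 kcal/mol. The next level has a reaction energy in electronic energy between the separate, relaxed molecules of the two sides at M06-2X/def2-TZVP//B3LYP-D3(BJ)/def2-SVP in the gas phase that comes to -30.1 kcal/mol. Then comes a reaction energy in electronic energy between the separate, relaxed molecules of the two sides at PBE0-D3(BJ)/def2-TZVP//B3LYP-D3(BJ)/def2-SVP in the gas phase that comes to -33.2 kcal/mol. The two remaining levels give a reaction energy in electronic energy between the separate, relaxed molecules of the two sides at ωB97X-D/6-311+G(d,p)//B3LYP-D3(BJ)/def2-SVP in the gas phase that comes to -34.5 kcal/mol and a reaction energy in electronic energy between the separate, relaxed molecules of the two sides at ωB97X-D/def2-SVP//B3LYP-D3(BJ)/def2-SVP in the gas phase that comes to -36.3 kcal/mol.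

Now the shifts of the barrier, level by level. Set against B3LYP-D3(BJ)/def2-SVP, B3LYP-D3(BJ)/6-31G(d)//B3LYP-D3(BJ)/def2-SVP lowers the barrier, counted from the separated molecules, by 1.6 kcal/mol, both in electronic energy in the gas phase. Set against B3LYP-D3(BJ)/def2-SVP, M06-2X/def2-TZVP//B3LYP-D3(BJ)/def2-SVP raises the barrier, counted from the separated molecules, by 6.7 kcal/mol, both in electronic energy in the gas phase. Set against B3LYP-D3(BJ)/def2-SVP, PBE0-D3(BJ)/def2-TZVP//B3LYP-D3(BJ)/def2-SVP raises the barrier, counted from the separated molecules, by 2.3 kcal/mol, both in electronic energy in the gas phase. Set against B3LYP-D3(BJ)/def2-SVP, ωB97X-D/6-311+G(d,p)//B3LYP-D3(BJ)/def2-SVP raises the barrier, counted from the separated molecules, by 4.4 kcal/mol, both in electronic energy in the gas phase. Set against B3LYP-D3(BJ)/def2-SVP, ωB97X-D/def2-SVP//B3LYP-D3(BJ)/def2-SVP raises the barrier, counted from the separated molecules, by 3.4 kcal/mol, both in electronic energy in the gas phase.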